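`C/[N:8]=[N+:7](\C)[N-:2]C(=O)CC#N.C[C:3]#[CH:6]>>C[N:8]1[N:7](C)[N:2](C(=O)CC#N)[CH:6]=[C:3]1C`

`C/[N:8]=[N+:7](\C)[N-:2]C(=O)CC#N.CS[C:3]#[CH:6]>>CS[C:3]1=[CH:6][N:2](C(=O)CC#N)[N:7](C)[N:8]1C`

Taken from left to right as drawn, the one reaction is a 1,3-dipolar cycloaddition of an azimine to an alkyne and so is the other.

The methyl member and the methylthio member start from the same azimine, `C/[N:8]=[N+:7](\C)[N-:2]C(=O)CC#N`: a chain of three nitrogens, N8, N7 and N2, in which N8 and N7 each carry a methyl group, N2 carries the cyanoacetyl group, N7 bears the formal positive charge and N2 the formal negative charge. Its partner on the left-hand side is a terminal alkyne with hydrogen on C6, `[CH:6]#[C:3]C` in the methyl member and `[CH:6]#[C:3]SC` in the methylthio member. The right-hand side holds one molecule in each member, `C[C:3]1=[CH:6][N:2](C(=O)CC#N)[N:7](C)[N:8]1C` and `CS[C:3]1=[CH:6][N:2](C(=O)CC#N)[N:7](C)[N:8]1C`. Two bonds are new there, N8-C3 and N2-C6, and they close a ring of five atoms: N8, N7, N2, C6 and C3. N8-N7 drops to a single bond, C3-C6 is drawn as a double bond in place of a triple bond, and the formal charges are gone. The one group changed between the members stands on C3, an atom whose bonds change: a methyl group, bound through carbon, in the methyl member and a methylthio group, bound through sulfur, in the methylthio member. On the left-hand side it sits on the alkyne carbon, on the right-hand side on the ring carbon joined to N8 and C6.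

Which member has the lower, that is the more negative, reaction energy is said only for differences above 1.0 kcal/mol; what is compared throughout is the electronic reaction energy in the gas phase; the structures of reactants and products were optimised once, at B3LYP-D3(BJ)/def2-SVP, and both levels use them; both reaction energies are defined alike: the difference between the separate, relaxed molecules of the two sides, with the left-hand side subtracted.

At B3LYP/def2-SVP the methyl member shows a reaction energy of -55.7 kcal/mol, the methylthio member one of -57.3 kcal/mol; the difference comes to 1.6 kcal/mol, and the lower value belongs to the methylthio member.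

At B3LYP-D3(BJ)/def2-SVP the reaction energy of the methyl member is -62.0 kcal/mol and that of the methylthio member -64.7 kcal/mol: the methylthio member is lower in reaction energy by 2.7 kcal/mol.

The methylthio member's reaction energy less the methyl member's equals the energy of an exchange on paper, in which the methylthio member's reaction runs forwards and the methyl member's backwards.

Putting B3LYP-D3(BJ)/def2-SVP in place of B3LYP/def2-SVP shifts the methyl member's reaction energy by -6.3 kcal/mol and the methylthio member's by -7.4 kcal/mol; the difference reads -1.6 kcal/mol at B3LYP/def2-SVP and -2.7 kcal/mol at B3LYP-D3(BJ)/def2-SVP and so changes by 1.1 kcal/mol.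

For 570 pairs from 377 reactions of the class, this change of level shifts a reaction energy by 8.0 kcal/mol and the difference within a pair by 0.4 kcal/mol, median sizes; in eight pairs out of ten the difference changes by at most 0.9 kcal/mol; ranking is possible at B3LYP/def2-SVP for 460 pairs: at B3LYP-D3(BJ)/def2-SVP the ranking comes out the same in 424, opposite in none, too close to call in 36; this pair was itself counted.

Given a further pair from this class, the difference at B3LYP/def2-SVP serves as the estimate at B3LYP-D3(BJ)/def2-SVP, to within 0.9 kcal/mol eight times out of ten; the lower member stays the lower in 424 of 460 pairs that can be ranked; one reaction energy alone shifts by 8.0 kcal/mol in the median, at least double the 0.4 kcal/mol of a difference; the counts compare one setting with the other and give no verdict on either level.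

This pair's own difference changes by 1.1 kcal/mol between the two settings, outside the rule's 0.9 kcal/mol; at B3LYP/def2-SVP as at B3LYP-D3(BJ)/def2-SVP, the lower reaction energy belongs to the methylthio member.

How often such an estimate holds was counted on some computed cases of the class; for further cases it may hold less often.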